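The forecaster's first thought, seeing `C=CCOc1ccc(C(F)(F)F)cc1` go to `C=CC[C@@H]1C=C(C(F)(F)F)C=CC1=O`, is that we should treat this as a sigmatropic shift of the allyl group from oxygen to the ring carbon next to the ether carbon. Let us put the labelled reaction on the board: `FC(F)(F)[c:10]1[cH:4][cH:7][c:12]([O:13][CH2:2][CH:11]=[CH2:9])[cH:8][cH:3]1>>FC(F)(F)[C:10]1=[CH:4][C@@H:7]([CH2:9][CH:11]=[CH2:2])[C:12](=[O:13])[CH:8]=[CH:3]1`. Six atoms make up the reacting ring: C12, O13, C2, C11, C9 and C7. O13-C2 breaks and C7-C9 forms. C12-O13 rises to a double bond, and the allyl double bond moves across, so that C2-C11 rises to a double bond while C11-C9 drops to a single bond. The trifluoromethyl group stands on C10, opposite C12 in the ring, bonded to none of the six reacting atoms. The transition state we discuss is the chair.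

Now the reasoning toward the guesses. The forecaster reasoned that the product gives up the cyclic conjugation of the benzene ring, so that the step should cost energy. From that it inferred that the transition state should lie on the product side, with the new carbon-carbon bond advanced. On the two lengths, the forecaster expected an uneven picture. The carbon-oxygen bond should already be stretched, it thought, while the carbon-carbon contact should still be long. For the barrier, the forecaster assumed a customary range for rearrangements of this family. It argued that the trifluoromethyl group would pull density away from the oxygen and should push the barrier up somewhat within that range.

We turn to what the calculation gives, geometry to begin with. The ether bond starts out with O13-C2 measuring 1.42 Å at the reactant end of the path. At the saddle point the calculation gives C7-C9 at 2.21 Å and O13-C2 at 2.14 Å at the transition state. The new bond ends up with C7-C9 measuring 1.57 Å at the product end of the path.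

How far has each bond changed? A word on definitions: bond orders are Wiberg bond orders in the IAO basis and charges are IAO charges, at B3LYP-D3(BJ)/def2-SVP. The calculation gives an O13-C2 bond order of 0.28 at the transition state and a C7-C9 bond order of 0.37. In terms of progress, O13-C2 stands at 71% of its change in bond order, whereas C7-C9 stands at 39% of its change in bond order. O13-C2 is further along than C7-C9 at the transition state. On average the two forming and breaking bonds stand at 55% of their change in bond order at the transition state. The oxygen is worth a look as well: the calculation gives a charge of -0.32 e on O13 at the reactant end of the path and then a charge of -0.44 e on O13 at the transition state. As for the shape of the path, the path runs in one stage.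

Now we need energies, and the convention goes on the board once: the level is ωB97M-V/def2-TZVP//B3LYP-D3(BJ)/def2-SVP in the gas phase and the energies are given in electronic energy, unless something else is named; a barrier is counted from the reactant at its lowest located minimum. The calculation gives a 40.7 kcal/mol barrier in electronic energy above the reactant at its lowest located minimum at ωB97M-V/def2-TZVP//B3LYP-D3(BJ)/def2-SVP in the gas phase. Across the whole step it gives a reaction energy of 10.1 kcal/mol in electronic energy between the separate, relaxed molecules of the two sides at ωB97M-V/def2-TZVP//B3LYP-D3(BJ)/def2-SVP in the gas phase.

That leaves us to go through the guesses one at a time. On the forming bond, the blind forecast of 2.20 Å for C7-C9 at the transition state came out 0.01 Å too short, which counts as a hit. On the breaking bond, the forecast of 2.00 Å for O13-C2 came out 0.14 Å too short, which counts as a hit. On where the saddle point lies along the path, the blind forecast that the transition state would be late does not hold: this is a central transition state. On the height of the climb, the blind forecast of 33.0 kcal/mol for the barrier in electronic energy above the reactant at its lowest located minimum at ωB97M-V/def2-TZVP//B3LYP-D3(BJ)/def2-SVP in the gas phase came out 7.7 kcal/mol too low.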